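`C1CC1/[CH:2]=[S+:4]/[O-:8].COC(=O)C[C:3]#[CH:5]`

Two bonds have to be made, C2-C5 and O8-C3, and the step that makes them is drawn as `C1CC1/[CH:2]=[S+:4]/[O-:8].COC(=O)C[C:3]#[CH:5]>>COC(=O)C[C:3]1=[CH:5][C@H:2](C2CC2)[S:4][O:8]1`. What does each partner bring to them? On the left, C2 carries the cyclopropyl group and a hydrogen and is double-bonded to S4, which bears O8. In the other molecule, C3 and C5 are the two ends of a triple bond: C5 carries a hydrogen, and C3 carries a methylene group that leads to the methyl ester. On the right, C2-S4 drops to a single bond and C5-C3 is drawn as a double bond. The formal charges on S4 and O8 are gone. The atoms C3, C5, C2, S4 and O8 now stand in a ring of five atoms.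

The step drawn here, read from left to right, is a 1,3-dipolar cycloaddition of a sulfine (a thiocarbonyl oxide) to an alkyne. This sulfine has two forms, and this step starts from the one with the larger group on carbon across from the oxygen; its barrier and reaction energy count from that form alone.

Three things stay open. How high is the saddle point between these ends? Is that height one number, or does it move when the same structures are treated by another method? And what separates the two ends of the path?

Each answer depends on how it is counted. Unless something else is named, barriers are counted from the separated molecules and given in electronic energy, in the gas phase, at ωB97M-V/def2-TZVP//B3LYP-D3(BJ)/def2-SVP. For this saddle point the calculation finds a barrier of 18.9 kcal/mol at ωB97M-V/def2-TZVP//B3LYP-D3(BJ)/def2-SVP in the gas phase, in electronic energy, above the separated molecules.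

Is that figure fixed by the saddle point alone? The way to ask is to leave the atoms where they are and work out the energy again. Level after level on the same structures (the saddle point and the minima on both sides, from B3LYP-D3(BJ)/def2-SVP), the barrier in electronic energy above the separated molecules in the gas phase reads 8.8 kcal/mol at B3LYP-D3(BJ)/def2-SVP, 17.2 kcal/mol at B3LYP-D3(BJ)/def2-TZVP, 14.0 kcal/mol at M06-2X/6-311+G(d,p), 19.7 kcal/mol at M06-2X/def2-TZVP and 18.9 kcal/mol at ωB97M-V/def2-TZVP.

What has to be known next is the distance of each figure from the starting one. Taking the geometry's own level as the reference, from B3LYP-D3(BJ)/def2-SVP to B3LYP-D3(BJ)/def2-TZVP//B3LYP-D3(BJ)/def2-SVP the barrier, counted from the separated molecules, rises by 8.4 kcal/mol; both barriers are in electronic energy in the gas phase. A second comparison runs like this: from B3LYP-D3(BJ)/def2-SVP to M06-2X/6-311+G(d,p)//B3LYP-D3(BJ)/def2-SVP the barrier, counted from the separated molecules, rises by 5.2 kcal/mol; both barriers are in electronic energy in the gas phase. A third completes the set: from B3LYP-D3(BJ)/def2-SVP to M06-2X/def2-TZVP//B3LYP-D3(BJ)/def2-SVP the barrier, counted from the separated molecules, rises by 10.9 kcal/mol; both barriers are in electronic energy in the gas phase.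

One question is left: where does the step lead? The step carries a reaction energy of -54.8 kcal/mol at B3LYP-D3(BJ)/def2-SVP in the gas phase, in electronic energy, between the minima at the two ends of the path. The same step shows a reaction energy of -46.9 kcal/mol at ωB97M-V/def2-TZVP//B3LYP-D3(BJ)/def2-SVP in the gas phase, in electronic energy, between the minima at the two ends of the path.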